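`CC(C)[C:9]#[N+:8][O-:2].FC(F)(F)[C:1]#[CH:3]>>CC(C)[c:9]1[n:8][o:2][cH:3][c:1]1C(F)(F)F`

`CC(C)[C:9]#[N+:8][O-:2].C1CC1[C:1]#[CH:3]>>CC(C)[c:9]1[n:8][o:2][cH:3][c:1]1C1CC1`

Read from left to right, both reactions drawn here are of one class: each is a 1,3-dipolar cycloaddition of a nitrile oxide to an alkyne.

The trifluoromethyl member has a trifluoromethyl group on C1 of the alkyne and the cyclopropyl member has a cyclopropyl ring on that same carbon; nothing else differs between the two drawings. One partner is the same in both: isopropyl nitrile oxide, with the isopropyl group on C9, a formal plus charge on N8 and a formal minus charge on O2. The other partner is a terminal alkyne, with C1 triple-bonded to C3 and a hydrogen on C3. In both reactions two new bonds form, C9-C1 and O2-C3, and no bond is drawn as breaking. C9-N8 and C1-C3, triple bonds in the starting materials, end up inside the new ring. The changed group stands directly on C1, an atom that gains a bond. Each product is a five-membered ring running C9, N8, O2, C3, C1, and the isopropyl group and the hydrogen stay where they were. The trifluoromethyl member gives the ring with the trifluoromethyl group on C1, and the cyclopropyl member gives the ring with the cyclopropyl group on C1.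

A gap is called only where it is larger than 1.0 kcal/mol; the zero of both barriers is the separated molecules; the kind of energy and the medium stay the same throughout: electronic energy, in the gas phase; the geometries come from B3LYP-D3(BJ)/def2-SVP for both levels.

The barriers at B3LYP-D3(BJ)/def2-SVP are 4.7 kcal/mol for the trifluoromethyl member and 11.8 kcal/mol for the cyclopropyl member, a gap of 7.1 kcal/mol with the trifluoromethyl member as the lower.

The trifluoromethyl member's barrier stands at 8.7 kcal/mol and the cyclopropyl member's at 14.5 kcal/mol at B3LYP-D3(BJ)/def2-TZVP: the two lie 5.8 kcal/mol apart, and the trifluoromethyl member has the lower barrier.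

With the change of level the trifluoromethyl member's barrier moves by +4.0 kcal/mol and the cyclopropyl member's by +2.7 kcal/mol; the cyclopropyl member's barrier less the trifluoromethyl member's makes a gap of +7.1 kcal/mol before the change and of +5.8 kcal/mol after, a move of 1.3 kcal/mol.

With 342 pairs of 234 reactions of this class counted, 2.6 kcal/mol is the median size of a barrier's move and 0.3 kcal/mol that of a gap's; eight of ten gaps move by 0.8 kcal/mol or less; the order that is called at B3LYP-D3(BJ)/def2-SVP, in 180 pairs, stands at B3LYP-D3(BJ)/def2-TZVP in 157, is turned round in none and is too close to call in 23; the class's count takes in this pair too.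

Turning to a further pair of the class, what the gap is at B3LYP-D3(BJ)/def2-SVP serves as the estimate at B3LYP-D3(BJ)/def2-TZVP, and eight of ten stay within 0.8 kcal/mol of that; a single barrier is another matter: its median move, 2.6 kcal/mol, is at least twice the gap's, 0.3 kcal/mol; how true either level is lies outside these numbers.

The gap of this pair moves by 1.3 kcal/mol, which lies beyond the 0.8 kcal/mol that covers eight cases of ten; the pair's order holds: the trifluoromethyl member has the lower barrier at B3LYP-D3(BJ)/def2-SVP and at B3LYP-D3(BJ)/def2-TZVP.

How often such an estimate holds was counted on some computed cases of the class; for further cases it may hold less often.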